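`O=[S@:6]1[CH2:7][C:4](c2ccc(Cl)cc2)=[CH:3][CH2:5][O:1]1>>O=[S:6]=[O:1].Clc1ccc([C:4](=[CH2:7])[CH:3]=[CH2:5])cc1`

`O=[S@@:6]1[CH2:7][CH:4]=[CH:3][CH2:5][O:1]1>>O=[S:6]=[O:1].[CH2:7]=[CH:4][CH:3]=[CH2:5]`

Taken from left to right as drawn, the one reaction is a retro-hetero-Diels-Alder loss of sulfur dioxide from a sultine to a diene and so is the other.

In both reactions the left-hand side is one six-membered ring closed through O1, S6, C7, C4, C3 and C5, with a double bond between C4 and C3 and a further oxygen doubly bonded to S6. In both, the right-hand side is two separate molecules: sulfur dioxide, which holds S6 and O1, and a diene built on the four carbons C7, C4, C3 and C5. Two bonds break, C7-S6 and C5-O1. The right-hand side has three double bonds that the left-hand side has not: C7-C4 rises to a double bond, C3-C5 rises to a double bond, and O1-S6 rises to a double bond. C4-C3, double on the left-hand side, drops to a single bond and joins the two carbon-carbon double bonds of the diene. The one group that is changed stands on C4: the 4-chlorophenyl member carries a 4-chlorophenyl group there, the hydrogen member a hydrogen. On the left-hand side C4 is a ring atom bonded to C7 and C3, and on the right-hand side it is an inner carbon of the diene, so on each side the group sits directly on an atom whose bonds change.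

Which member has the lower, that is the more negative, reaction energy is said only for differences above 1.0 kcal/mol; neither the level nor the medium changes: each number is a reaction energy at B3LYP-D3(BJ)/def2-SVP in the gas phase; the four numbers rest on the structures optimised at B3LYP-D3(BJ)/def2-SVP, on which the harmonic frequencies are computed at the same level; a reaction energy is, for both members, the difference between the separate, relaxed molecules of the two sides, left-hand side subtracted from right-hand side; the conditions behind a free energy are an ideal gas at 1 atm for each molecule, and 298.15 K; one molecule ends as two in both reactions: translation and rotation are gained at the cost of vibration, a gain of entropy that the free energy counts and the electronic energy does not. In electronic energy the reaction energy of the 4-chlorophenyl member is 16.4 kcal/mol and that of the hydrogen member 14.4 kcal/mol; the difference comes to 2.0 kcal/mol, and the lower value belongs to the hydrogen member. Taken in free energy, the reaction energy is 0.1 kcal/mol in the 4-chlorophenyl member's case and -1.6 kcal/mol in the hydrogen member's; the difference comes to 1.7 kcal/mol, and the lower value belongs to the hydrogen member. The difference, the hydrogen member's reaction energy less the 4-chlorophenyl member's, is what a formal exchange would cost or give: the hydrogen member's reaction forwards together with the 4-chlorophenyl member's backwards. Between electronic energy and free energy the shifts in reaction energy are -16.3 kcal/mol for the 4-chlorophenyl member, -16.0 kcal/mol for the hydrogen member: the difference goes from -2.0 kcal/mol to -1.7 kcal/mol, a change of 0.3 kcal/mol. For 240 pairs from 221 reactions of the class, one reaction energy shifts by 16.3 kcal/mol and a pair's difference by 0.4 kcal/mol (median sizes); in eight pairs out of ten the difference changes by 0.7 kcal/mol at most; ranking is possible in electronic energy for 132 pairs: in free energy the ranking comes out the same in 121, opposite in none, too close to call in 11; that count includes this pair. On a further pair from this class, the difference in electronic energy serves as the estimate in free energy, to within 0.7 kcal/mol eight times out of ten; of the 132 ranked pairs the ranking survives in 121; for a single reaction energy the median shift is 16.3 kcal/mol, two times the difference's 0.4 kcal/mol or more; whether the harmonic treatment is right in itself, these counts do not say. The rule, applied to this pair, misses by 0.3 kcal/mol, within the 0.7 kcal/mol allowed; in electronic energy as in free energy, the lower reaction energy belongs to the hydrogen member.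

How often such an estimate holds was counted on some computed cases of the class; for further cases it may hold less often.

Oxidised sulfur needs a larger basis than def2-SVP. With the geometries unchanged, a better level, ωB97M-V/def2-TZVP, gives electronic reaction energies of +9.8 kcal/mol for the 4-chlorophenyl member and +8.8 kcal/mol for the hydrogen member. By those values the two reaction energies are too close to rank. In free energy, by the same corrections as above, they become -6.5 kcal/mol for the 4-chlorophenyl member and -7.2 kcal/mol for the hydrogen member, so there the two reaction energies are too close to rank. In free energy the step for the 4-chlorophenyl member is therefore downhill, not uphill.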